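`C[N+:9]([B-:5](F)(F)[CH2:3][C:1](c1cccc(C#N)c1)=[CH2:7])=[CH2:4]`

Trust nothing that cannot be read off the drawing, so start there. B5 carries two fluorine atoms, the methylene C3 and N9, and it holds the negative formal charge. N9 holds the positive one; it carries a methyl group and is doubly bonded to the methylene end C4. C3 is joined to C1, and C1 bears a benzene ring with a cyano group meta to it and is doubly bonded to the second methylene end, C7. The reaction as drawn is `C[N+:9]([B-:5](F)(F)[CH2:3][C:1](c1cccc(C#N)c1)=[CH2:7])=[CH2:4]>>C[N:9]([B:5](F)F)[CH2:4][CH2:7][C:1](c1cccc(C#N)c1)=[CH2:3]`. As drawn, from left to right, this step is a transfer of the allyl group from boron to the imine carbon within the adduct of an allylborane with an imine, over a ring of six, giving an aminoborane.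

Set the two sides against each other. C7-C4 forms and C3-B5 breaks. C1-C3 rises to a double bond, C7-C1 drops to a single bond, and N9-C4 drops to a single bond. The three carbons C3, C1 and C7 are the allyl group: on the left it hangs on B5 through C3, on the right on C4 through C7. B5 has four neighbours on the left and three on the right, and neither B5 nor N9 bears a formal charge on the right. The ring and its cyano group are drawn alike on both sides. At the transition state the reacting atoms C1, C3, B5, N9, C4 and C7 form a ring of six, a boat.

A sceptic pins down the terms before accepting any number: unless something else is named, an energy here is an electronic energy at B3LYP-D3(BJ)/def2-SVP in the gas phase and a barrier is counted from the minimum at the reactant end of the path. Likewise, the bond orders are of Wiberg's kind, in the IAO basis and the charges are IAO charges. Along the path the bonds change in one stage.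

Check C7 and C4, then C3 and B5: how far apart does each pair stand on the climb? 24% into the stretch of the path in which the bonds change, the electronic energy at B3LYP-D3(BJ)/def2-SVP in the gas phase stands at 8.1 kcal/mol above the minimum at the reactant end of the path; C7-C4 is 2.42 Å long (bond order 0.16), C3-B5 is 1.71 Å long (0.77).

Where on the path does the saddle point lie? The transition state lies at 45% of the stretch of the path in which the bonds change.

And what do C7-C4 and C3-B5 measure there? 45% into the stretch of the path in which the bonds change, the electronic energy at B3LYP-D3(BJ)/def2-SVP in the gas phase stands at 11.9 kcal/mol above the minimum at the reactant end of the path; C7-C4 is 2.10 Å long (bond order 0.46), C3-B5 is 1.86 Å long (0.57).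

How far have those two bonds moved in order, on average, at that saddle point? At the transition state the two forming and breaking bonds stand, on average, at 41% of their change in bond order; under 40% counts as early and over 60% as late, so it is central; the per cent of the stretch measures something else, the place on the way.

How high is the barrier that C7 and C4 must pass? The climb comes out as an 11.9 kcal/mol barrier at B3LYP-D3(BJ)/def2-SVP in the gas phase, in electronic energy, above the minimum at the reactant end of the path. Beside it stands a 16.3 kcal/mol barrier at ωB97M-V/def2-TZVP//B3LYP-D3(BJ)/def2-SVP in the gas phase, in electronic energy, above the minimum at the reactant end of the path.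

And on the far side of the saddle point, what is left of C3-B5, and what has become of C7-C4? 97% into the stretch of the path in which the bonds change, the electronic energy at B3LYP-D3(BJ)/def2-SVP in the gas phase stands at 13.3 kcal/mol below the minimum at the reactant end of the path; C7-C4 is 1.59 Å long (bond order 0.95), C3-B5 is 2.53 Å long (0.07). The point at 97% of that stretch is not the path's end: its energy stands 12.3 kcal/mol above the minimum at the product end of the path. The calculation gives a reaction energy of -25.6 kcal/mol at B3LYP-D3(BJ)/def2-SVP in the gas phase, in electronic energy, between the minima at the two ends of the path.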